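In `Cc1ccc([C:6]#[C:3][CH2:5][O:9][S@@:2](C)=O)cc1>>Cc1ccc([C:6](=[C:3]=[CH2:5])[S@:2](C)(=O)=[O:9])cc1`, a para-tolyl group sits on C6, one end of the alkyne, and the methylene carbon C5 sits on C3, the other end; C5 carries O9, and O9 is bonded to S2, which also bears a methyl group and an oxo oxygen.

As drawn, from left to right, this step is a [2,3] rearrangement of a propargyl sulfinate to an allenyl sulfone.

The molecule on the left is an open chain running from the aryl ring through the alkyne and C5 to the sulfur, and its S2 is drawn as a stereocentre. The molecule on the right is a terminal allene in which C5, C3 and C6 stand in a row, with C5 as the methylene end and C3 as the middle carbon, bearing neither hydrogen nor substituent. C6 now carries both the para-tolyl group and the sulfonyl group. One new bond appears on the product side: C6-S2 forms, joining the sulfur to the aryl-bearing carbon. One bond is gone: C5-O9 breaks, and C5 ends up bonded to carbon and hydrogen alone. Within the carbon chain, C3-C5 rises to a double bond, while C6-C3 changes from a triple bond to a double bond. At the sulfur, O9-S2 rises to a double bond. S2 then bears two oxo oxygens, and the drawn stereocentre is gone.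

By reaction energy is meant the difference between the reactant and the product, each at its lowest located minimum; the geometries come from B3LYP-D3(BJ)/def2-SVP and stay the same at both levels; all energies are electronic energies in the gas phase.

At B3LYP/def2-SVP this step's reaction energy is 6.1 kcal/mol; at B3LYP-D3(BJ)/def2-SVP it is 1.8 kcal/mol; that is a shift of -4.3 kcal/mol.

Over 78 counted steps of this class, the shift has its median at -2.6 kcal/mol; -4.3 kcal/mol to -0.1 kcal/mol holds eight of ten; this step, one of those counted, lies at the lower end of that span.

Given a further step of the class, the class's rule gives its reaction energy at B3LYP-D3(BJ)/def2-SVP as the one at B3LYP/def2-SVP less 2.6 kcal/mol; the margin is 2.5 kcal/mol, that span's farthest reach from its median; it is the shift's spread that the margin measures: how near either level comes to the true value is another matter.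

For this step the rule yields 6.1 kcal/mol less 2.6 kcal/mol, that is 3.5 kcal/mol, against 1.8 kcal/mol at B3LYP-D3(BJ)/def2-SVP; the difference, 1.7 kcal/mol, is inside the margin. A basis as small as def2-SVP describes oxidised sulfur poorly. On the same geometries the more reliable ωB97M-V/def2-TZVP gives this step a reaction energy of -10.6 kcal/mol. In electronic energy the step is therefore downhill, not uphill.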